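`C/[C:9](=[N:6]\N)[CH:8](N)[C:1]#N`

Notes to self on this cyano shift, starting from what is drawn. C9 carries a methyl group and is doubly bonded to N6, and N6 carries an amino group. C8 is the other neighbour of C9. Besides that link it holds one hydrogen, an amino group and the cyano group, attached through the cyano carbon C1. Neither side has a ring or a formal charge.

The reaction as drawn: `C/[C:9](=[N:6]\N)[CH:8](N)[C:1]#N>>C/[C:9]([N:6](N)[C:1]#N)=[CH:8]\N`

Reading the two sides against each other, the cyano group has left C8 and stands on N6. So N6-C1 forms and C8-C1 breaks, one new bond and one lost. The double bond has changed place as well: C9-N6 drops to a single bond and C8-C9 rises to a double bond. On the product side N6 has three neighbours, namely C9, its amino group and C1. C8 keeps its hydrogen and its amino group. The triple bond of the cyano group is drawn the same on both sides, and the methyl group stays on C9. C8 and N6 are both bonded to C9, so the cyano group crosses between two neighbours of the same atom. At the transition state the reacting atoms C1, C8, C9 and N6 form a ring of four atoms.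

Open questions for the path. How high is the transition state? Where along the path does it lie? Do the two bonds at C1 change together or one after the other? How far apart do the two minima stand in energy?

For the energies, the level is B3LYP-D3(BJ)/def2-SVP in the gas phase and the energies are given in electronic energy, unless something else is named; a barrier is counted from the minimum at the reactant end of the path. For the bonds, the bond orders are of Wiberg's kind, in the IAO basis and the charges are IAO charges.

Now look at where C1 stands between N6 and C8. At 25% of the stretch of the path in which the bonds change the electronic energy at B3LYP-D3(BJ)/def2-SVP in the gas phase is 38.4 kcal/mol above the minimum at the reactant end of the path, with N6-C1 at 1.94 Å (bond order 0.22), C8-C1 at 1.59 Å (0.91).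

Next, the top of the climb, with C1 still shared by its two neighbours. The transition state comes at 66% of the stretch of the path in which the bonds change, and judged by how far the bond changes have come, the transition state is central. Reaching it takes a 59.0 kcal/mol barrier in electronic energy above the minimum at the reactant end of the path at B3LYP-D3(BJ)/def2-SVP in the gas phase. Right beside that stands a 63.9 kcal/mol barrier in electronic energy above the minimum at the reactant end of the path at ωB97M-V/def2-TZVP//B3LYP-D3(BJ)/def2-SVP in the gas phase.

Now the two bonds at C1, each taken on its own. N6-C1 reaches half of its change at 53% of the stretch of the path in which the bonds change, and C8-C1 reaches half of its change at 66% of that stretch. Over the whole path, the path runs in one stage.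

Then back to C1 and its two neighbours, at the far edge of the stretch in which the bonds change. At 100% of the stretch of the path in which the bonds change the electronic energy at B3LYP-D3(BJ)/def2-SVP in the gas phase is 37.1 kcal/mol above the minimum at the reactant end of the path, with N6-C1 at 1.36 Å (bond order 1.13), C8-C1 at 2.32 Å (0.06). The point at 100% of that stretch is not the path's end: its energy stands 29.5 kcal/mol above the minimum at the product end of the path. The step carries a reaction energy in electronic energy between the minima at the two ends of the path at B3LYP-D3(BJ)/def2-SVP in the gas phase that comes to 7.6 kcal/mol.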